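Let us start where the forecaster started, with two structures on the board and nothing else: the forecaster reasoned that the alkene should be the partner that hands over electrons. Here is the step as drawn, and we read it from left to right: `C/[N:6]=[N+:5](\C)[N-:1]C(=O)C(F)(F)F.C/[CH:8]=[CH:9]/OC(F)(F)F>>C[N:6]1[N:5](C)[N:1](C(=O)C(F)(F)F)[C@H:9](OC(F)(F)F)[C@H:8]1C`.

As drawn, from left to right, this step is a 1,3-dipolar cycloaddition of an azimine to an alkene.

Partner A is `C/[N:6]=[N+:5](\C)[N-:1]C(=O)C(F)(F)F`, which bears N1, N5 and N6, and partner B is `C/[CH:8]=[CH:9]/OC(F)(F)F`, which bears C8 and C9.

Before anything else, we read the drawing. N1 carries the trifluoroacetyl group, and N5 and N6 each carry a methyl group. On the other molecule, C8 carries a methyl group and C9 carries the trifluoromethoxy group. Two bonds must form, N6-C8 and N1-C9. N6-N5 and C8-C9 are drawn double on the left, and each drops to a single bond on the right. The product as drawn has a five-membered ring.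

Now we follow the forecaster through the rest of the argument. The forecaster reasoned that the ether oxygen would push electron density onto C8. It judged the trifluoromethoxy group to be a weak donor, so the alkene would be only mildly electron rich. The forecaster argued that the trifluoroacetyl group would draw the negative charge of N1 into its carbonyl and make N1 a poor nucleophile. It expected N6 to be the electrophilic end of the dipole. The forecaster concluded that the main interaction would run from C8 into N6. It expected N6-C8 to be the shorter forming bond at the transition state, and it expected N1-C9 to stay clearly longer.

The forecaster reasoned that three things would push the barrier up: a dipole muted by its acyl group, a weakly activated alkene, and the freedom of motion that two molecules would lose on joining. It pictured the forming bonds as still long and the ring as still open at the transition state, and it judged that transition state to be central.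

Now we turn to the calculation, and we begin with the structure at the top of the path. The calculation locates a saddle point with a single imaginary frequency of 362i cm-1. Along the path the bonds change in one stage.

Let us take the forming bonds one at a time. The optimised structure has N6-C8 measuring 2.05 Å at the transition state. The forecast of 2.05 Å for N6-C8 came out exactly right, which counts as a hit. We move across the ring to the other new contact, where the structure has N1-C9 measuring 2.12 Å. The forecast of 2.45 Å for N1-C9 came out 0.33 Å too long.

How far have the bonds come? By bond order is meant the Wiberg bond order in the IAO basis, by charge the IAO charge, at B3LYP-D3(BJ)/def2-SVP. On that scale the saddle point carries a bond order of 0.45 for N6-C8 at the transition state and a bond order of 0.35 for N1-C9. The two bonds drawn double on the left stand at a bond order of 1.31 for N6-N5 and a bond order of 1.37 for C8-C9. We also write down a synchronicity of 0.87 at the transition state. The two forming bonds have made 40% of their change in bond order on average at the transition state. The blind forecast that the transition state would be central does not hold: the transition state is early.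

What about the electrons between the two molecules? Partner B has given up 0.14 e of charge at the transition state, and partner A has taken up 0.14 e of charge at the transition state. On the orbital side of the board, the gap from the HOMO of partner A to the LUMO of partner B at B3LYP-D3(BJ)/def2-SVP, 7.3 eV, is larger than the gap from the HOMO of partner B to the LUMO of partner A at B3LYP-D3(BJ)/def2-SVP, 4.2 eV.

That leaves the energies. What follows is free energy (low modes after Grimme, 1 M) at ωB97M-V/def2-TZVP on geometries from B3LYP-D3(BJ)/def2-SVP in the gas phase wherever nothing else is named, with each barrier counted from the separated molecules. The transition state computed for this step is the endo one. Endo and exo go by the alkene's methyl group here, and not by its ether group. The two ends of the step lie apart by a reaction energy of -27.8 kcal/mol in free energy (low modes after Grimme, 1 M) between the separate, relaxed molecules of the two sides at ωB97M-V/def2-TZVP//B3LYP-D3(BJ)/def2-SVP in the gas phase.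

Next we ask what it costs to bend the two molecules into their shapes at the saddle point. The electronic distortion energy of partner B at B3LYP-D3(BJ)/def2-SVP in the gas phase, 14.9 kcal/mol, is larger than that of partner A, 10.8 kcal/mol. The 10.8 kcal/mol of electronic energy to distort partner A, the 14.9 kcal/mol of electronic energy to distort partner B and the electronic interaction energy of -17.9 kcal/mol between them add up to the barrier of 7.8 kcal/mol in electronic energy above the separated molecules at B3LYP-D3(BJ)/def2-SVP in the gas phase.

We finish with the climb itself, which comes out as a 33.2 kcal/mol barrier in free energy (low modes after Grimme, 1 M) above the separated molecules at ωB97M-V/def2-TZVP//B3LYP-D3(BJ)/def2-SVP in the gas phase. The blind forecast of 27.0 kcal/mol for the barrier in free energy (low modes after Grimme, 1 M) above the separated molecules at ωB97M-V/def2-TZVP//B3LYP-D3(BJ)/def2-SVP in the gas phase came out 6.2 kcal/mol too low.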